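Notes to self, walking this one through from its structures. Start at the reactant end of the path, where every bond is still as drawn on the left: `CCC(=O)[C:5]#[C:7][CH2:6][O:1][CH:4]=[CH2:8]>>CCC(=O)[C:5]([CH2:8][CH:4]=[O:1])=[C:7]=[CH2:6]`. The step drawn here, read from left to right, is a propargyl Claisen-type [3,3]-sigmatropic rearrangement to an allene.

The left side is an open chain, with a vinyl ether at one end and an alkynyl ketone at the other. Going atom by atom: C8 is a terminal methylene, double-bonded to C4. C4 carries one hydrogen and is bonded to O1, the ether oxygen. O1 is bonded on its other side to C6, a methylene. C6 is bonded to C7, and C7 is triple-bonded to C5. C5 bears the ketone carbonyl, and an ethyl group sits on the far side of that carbonyl.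

Now the changes. C8-C5 forms, a new carbon-carbon bond between the terminal methylene and the alkyne carbon that holds the ketone. O1-C6 breaks, and the ether oxygen parts from the methylene on the alkyne. That makes one bond formed and one broken. Four more bonds change order along the chain: C4-O1 rises to a double bond, C8-C4 drops to a single bond, C6-C7 rises to a double bond, and C7-C5 drops to a double bond.

The right side reads like this. C4 is now an aldehyde carbon, with O1 as its carbonyl oxygen and C8 as the methylene linking it to C5. C5 holds the ketone carbonyl, that methylene arm and a double bond to C7. C7 is double-bonded to C6, and C6 closes the chain as a terminal methylene, so C5, C7 and C6 make up the allene. The product has two carbonyl groups, with C5 and C8 between their carbonyl carbons. The ketone and its ethyl group come through unchanged.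

What sits at the reacting atoms: C5 is the one atom with a substituent beyond the reacting set, the ketone. C4 has one hydrogen, C6 and C8 have two hydrogens each, and C7 and O1 have none. At the saddle point the reacting atoms form a ring of six atoms, running C5, C7, C6, O1, C4, C8 and back to C5.

At B3LYP-D3(BJ)/def2-SVP in the gas phase: electronic energies, counted from the minimum at the reactant end of the path; a bond's progress is the share made of its change in Wiberg bond order between the path's two ends. This step's barrier is 22.9 kcal/mol and its reaction energy -27.3 kcal/mol. The saddle point in numbers: C8-C5 2.00 Å (bond order 0.43) and O1-C6 1.52 Å (bond order 0.80). There the two forming and breaking bonds have come 30% of their way on the mean; in its class, 120 steps computed alike, the median is 38% and eight of ten lie between 32% and 41%: this step lies under the lower end of that span. Of these steps the half with a reaction energy of -24.9 kcal/mol or under has its saddle points at a median of 37%, the other half at 40%: in this class the bonds have come less far at the saddle points of the more downhill steps; this step is of the more downhill half. Three classes computed alike, in the order of their median reaction energies, each with that median and with the median of how far the bonds have come at its saddle points: 78 steps of the kind a Diels-Alder reaction with an alkyne as the dienophile: -54.9 kcal/mol, 29%; this step's own class, 120 steps: -24.9 kcal/mol, 38%; 34 steps of the kind a [2+2] cycloreversion of a beta-lactam to an alkene and an isocyanate: +13.8 kcal/mol, 66%. In this step's class the bonds have come within 6 points of the class's median in eight of ten or more of the steps: so much to allow for on a next step of the class; less far the more downhill that next step is.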